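Exam question: what happens, bond by bond, in the step `COC(OC)[C:2](=[C:4]=[O:6])[C:10](C)=[O:9].CO[C:7]#[CH:5]>>COC(OC)[c:2]1[c:4](=[O:6])[cH:5][c:7](OC)[o:9][c:10]1C`, and how high is its barrier?

C2 carries the dimethoxymethyl group and is joined to two other carbons: C4, the central carbon of the ketene unit with O6 on it, and C10, the acetyl carbon with its methyl group and O9. In the alkyne, C7 carries the methoxy group and C5 carries the hydrogen. O9, C10, C2 and C4 make up a chain of four atoms, and C5 and C7 are the two atoms of the other partner. The step drawn here, read from left to right, is a [4+2] cycloaddition of an alpha-oxoketene with an alkyne to a 4H-pyran-4-one. Two bonds form: O9-C7 closes and C4-C5 is new. The drawn product has a six-membered ring.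

The forecaster reasoned that the acetyl group and the acetal-bearing substituent should make C4 strongly electrophilic. It reasoned that the methoxy group on C7 should push density onto C5, which would make C5 the nucleophilic end. C5 would then reach toward C4 first, and C7 would be left cationic. O9 would swing around to close onto C7 only after that. The forecaster pictured a zwitterion-like region on the descent from a single saddle point, and it concluded that the path would run in two stages. It reasoned that the well-matched partners and the reactive ketene should keep the barrier down. The transition state should be early, with the carbon-carbon bond partly formed and the carbon-oxygen bond barely begun.

For the numbers that now come, energies are given in electronic energy at B3LYP-D3(BJ)/def2-SVP in the gas phase, unless something else is named, and a barrier is counted from the complex of the two partners. Likewise, bond orders are Wiberg bond orders in the IAO basis and charges are IAO charges.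

Where on the path does the transition state lie? The transition state comes at 22% of the stretch of the path in which the bonds change. The calculation gives a 15.5 kcal/mol barrier in electronic energy above the complex of the two partners at B3LYP-D3(BJ)/def2-SVP in the gas phase, set beside a 20.2 kcal/mol barrier in electronic energy above the complex of the two partners at ωB97M-V/def2-TZVP//B3LYP-D3(BJ)/def2-SVP in the gas phase. Now the height. The blind forecast of 11.0 kcal/mol for the barrier in electronic energy above the complex of the two partners at B3LYP-D3(BJ)/def2-SVP in the gas phase lies 4.5 kcal/mol under the calculated value. The blind forecast that the transition state would be early holds: judged by how far the bond changes have come, the transition state is early.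

The pairs to watch are C4 with C5 and O9 with C7: at 25% of the stretch of the path in which the bonds change the electronic energy at B3LYP-D3(BJ)/def2-SVP in the gas phase is 15.4 kcal/mol above the complex of the two partners, with O9-C7 at 2.54 Å (bond order 0.05), C4-C5 at 1.98 Å (0.41). Do C4-C5 and O9-C7 change together or one after the other? The blind forecast that C4-C5 would change before O9-C7 along the path holds: along the path O9-C7 lags behind C4-C5. For the two new bonds, C4-C5 reaches half of its change at 33% of the stretch of the path in which the bonds change, and O9-C7 reaches half of its change at 68% of that stretch. The blind forecast that the path would run in two stages does not hold: along the path the bonds change in one stage.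

Then look at O9-C7 once more: at 75% of the stretch of the path in which the bonds change the electronic energy at B3LYP-D3(BJ)/def2-SVP in the gas phase is 14.9 kcal/mol below the complex of the two partners, with O9-C7 at 1.82 Å (bond order 0.65), C4-C5 at 1.52 Å (0.97). The point at 75% of that stretch is not the path's end: its energy stands 44.9 kcal/mol above the minimum at the product end of the path. The step has a reaction energy in electronic energy between the minima at the two ends of the path at B3LYP-D3(BJ)/def2-SVP in the gas phase that comes to -59.8 kcal/mol.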